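`COC(=O)c1n[n:9](C(N)=[O:2])[c:8](-[c:6]2[o:5]c3c(Cl)cc(Cl)cc3[c:7]2[CH3:4])[cH:3]1`

We begin with the two ring systems on the board, a pyrazole and a benzofuran, joined by a single bond from C8 of the pyrazole to C6 of the benzofuran: `COC(=O)c1n[n:9](C(N)=[O:2])[c:8](-[c:6]2[o:5]c3c(Cl)cc(Cl)cc3[c:7]2[CH3:4])[cH:3]1`. The moving part is that bond, C6-C8, and turning about it carries the benzofuran around against the pyrazole. No bond forms or breaks: this is the passage of two linked aromatic rings through one plane. We label the group on N9 as a carbamoyl whose oxygen is O2, and we count H4 among the hydrogens of the methyl on C7. Out on the rim, the pyrazole bears a methyl ester on the carbon next to C3, and the benzene ring of the benzofuran bears two chlorines. Of the four atoms beside the axis, C7 bears a methyl group, O5 is bare, N9 bears an acyl carbon and C3 bears a hydrogen. Going through the plane brings C7 past C3 and O5 past N9. The energies and structures were produced by OrbMol v2, a neural network potential.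

The forecaster noted that two five-membered rings splay their neighbouring substituents outward, which made the crowding milder than in a biaryl of six-membered rings. The forecaster paired the methyl on C7 with H3 and O5 with the carbamoyl group, and judged this the flat form being crossed, since the opposite pairing, methyl against carbamoyl, looked far worse. Even so, the methyl hydrogens pressed gently on H3, and the carbamoyl, which usually keeps its amino hydrogen toward the ring nitrogen, left its carbonyl oxygen facing O5. That contact meant the carbamoyl had to turn off the pyrazole plane or the rings had to stay skewed. Conjugation between the rings favoured flattening and offset much of this cost. The forecaster therefore pictured a moderately twisted minimum rather than a perpendicular one. Passage through the plane looked like a modest hill, helped by the carbamoyl turning and the exocyclic angles opening.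

Now we walk the path on the board, point by point, and we start with its overall shape. In the first minimum the twist of one ring against the other is about 65°, at the saddle point 14°, in the second minimum about 60°. The forecast of 40° for the twist at the start was about 25° too narrow. We sketch the skeleton at the top of the path next. The torsion angle C7-C6-C8-N9 is 161° in the transition structure. Then we look along both edges of the sketch, the methyl edge first and the carbamoyl edge after it. At the transition state, where C7 meets C3, H4···H3 is down to 2.26 Å. Where O5 passes N9, the nearest approach is O5···O2 at 2.65 Å. We finish the geometry with the atoms at the hinge. In the first minimum the angle O5-C6-C8 is 116°, at the transition state 119°, in the second minimum 116°. C6-C8 stays at 1.46 Å throughout.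

With the geometry drawn, we write the energies beside it. The measure is gas-phase electronic energy, from the starting minimum, unless noted. The passage demands a climb of 6.9 kcal/mol in electronic energy to the saddle point, and we pencil in a free energy barrier of 8.4 kcal/mol at 298 K (low modes treated after Grimme) beside it. The barrier rests on a single initial conformer. The guess for the barrier in electronic energy, 2.5 kcal/mol, was 4.4 kcal/mol too low. The potential was built to copy ωB97M-V/def2-TZVPD. We close the ledger by comparing the two ends of the path. The end lies at 0.0 kcal/mol in electronic energy against the start, which counts as level. In free energy at 298 K, end minus start is 0.3 kcal/mol. Only this passage was computed, not the one that brings C7 past N9.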